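Start from the drawing, `C[CH:6]=[N+:3]=[N-:2].c1ccc([C:1](c2ccccc2)=[S:5])cc1>>C[C@H:6]1[N:3]=[N:2][C:1](c2ccccc2)(c2ccccc2)[S:5]1`: a methyl group and one hydrogen sit on C6, and two phenyl rings sit on C1.

The step drawn here, read from left to right, is a 1,3-dipolar cycloaddition of a diazo compound to a thiocarbonyl group.

The other way round in which these two partners could join is not computed here, so this calculation says nothing on which way round is preferred.

On the left stand two molecules. The first is diazoethane, a chain of three reacting atoms: C6 is double-bonded to N3, and N3 is double-bonded to the terminal nitrogen N2. It carries a formal positive charge on N3 and a formal negative charge on N2. The second is thiobenzophenone, with no formal charges, in which C1 holds a double bond to the sulfur S5.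

On the right stands one neutral molecule. It has a five-membered ring of one sulfur, two nitrogens and two carbons, in the sequence S5, C6, N3, N2, C1, with a double bond between the two nitrogens.

Two bonds form: C6-S5 and N2-C1. Each of them joins one partner to the other, the carbon end of the diazo unit to sulfur and its nitrogen end to the thiocarbonyl carbon. No pair of atoms bonded on the left comes apart on the right. C6-N3 drops to a single bond, and S5-C1 drops to a single bond. The formal charges on N3 and N2 are gone on the right.

In the product, C6 has four different neighbours: the methyl carbon, the hydrogen, N3 and S5. It is drawn with one definite configuration. C1 has four single bonds, to its two phenyl rings, to S5 and to N2.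

The two levels differ in how the energy is computed, not in the structures: the geometries are those of B3LYP-D3(BJ)/def2-SVP; a reaction energy is the difference between the separate, relaxed molecules of the two sides; all energies are electronic energies in the gas phase.

At B3LYP-D3(BJ)/def2-SVP this step's reaction energy is -25.7 kcal/mol; at B3LYP-D3(BJ)/def2-TZVP it is -22.7 kcal/mol, a shift of +3.0 kcal/mol.

Over 71 counted steps of this class, the same change of level shifts the reaction energy by +3.5 kcal/mol in the median, by +2.7 kcal/mol to +4.6 kcal/mol in eight of ten; this step is not among those counted; it lies inside that span.

For a further step of this class, the estimate of the reaction energy at B3LYP-D3(BJ)/def2-TZVP is the value at B3LYP-D3(BJ)/def2-SVP plus 3.5 kcal/mol, allowing 1.1 kcal/mol, as far as that span reaches from the median; that margin is on the change of level alone.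

For this step the rule yields -25.7 kcal/mol plus 3.5 kcal/mol, that is -22.2 kcal/mol; the calculation at B3LYP-D3(BJ)/def2-TZVP has -22.7 kcal/mol, 0.5 kcal/mol away, inside the margin. For steps of this kind the more reliable ωB97M-V/def2-TZVP puts the reaction energy about 9 kcal/mol lower than B3LYP-D3(BJ)/def2-TZVP does, which would make it about -32 kcal/mol for this step.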